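Which bonds change in `C1COC(/[CH:2]=[S+:8]/[O-:6])O1.CC(C)(C)[C:1]#[CH:7]>>CC(C)(C)[C:1]1=[CH:7][C@@H:2](C2OCCO2)[S:8][O:6]1`, and how high is the barrier of this step?

C2 carries one hydrogen and a dioxolane ring, joined through the ring carbon that stands between the two ring oxygens. C2 is double-bonded to S8, S8 bears a formal positive charge, and O6 on S8 bears a formal negative charge. C2, S8 and O6 thus form a chain with the charged sulfur in the middle, a carbon at one end and an oxygen at the other. The partner `[CH:7]#[C:1]C(C)(C)C` is a terminal alkyne: C7 carries the hydrogen, and C1 carries the tert-butyl group. Its triple bond C1-C7 presents two carbons to the two ends of that chain.

The product `CC(C)(C)[C:1]1=[CH:7][C@@H:2](C2OCCO2)[S:8][O:6]1` tells which end meets which. C7 is bonded to C2, and C1, with its tert-butyl group, is bonded to O6. So C2-C7 forms and O6-C1 forms. C2-S8 drops to a single bond, and C1-C7, triple in the alkyne, is drawn double in the product. The new ring has five atoms: C1, C7, C2, S8 and O6. S8 is drawn neutral there, bonded to C2 and O6, and neither formal charge remains. No hydrogen moves: each of C2 and C7 keeps its own, and the dioxolane ring stays on C2, now a stereocentre drawn with one configuration. At the saddle point the reacting atoms form a ring of five atoms, and both new bonds belong to this one step. What remains is the height of the barrier.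

No structure was relaxed in a solvent: each number there rests on single points at the gas-phase geometries and is set against the gas phase; energies are electronic, at B3LYP-D3(BJ)/def2-SVP, the barrier counted from the complex of the two partners; 0.5 kcal/mol or less counts as about the same. For this step the calculation finds a barrier of 16.7 kcal/mol in the gas phase. The conductor-like model raises the barrier by 1.7 kcal/mol in acetonitrile and raises it by 1.0 kcal/mol in toluene. SMD raises the barrier by 1.3 kcal/mol in acetonitrile and raises it by 0.5 kcal/mol in toluene: the second counts as about the same as in the gas phase. The conductor-like model and SMD lie within 0.5 kcal/mol of each other in the barrier, for each solvent. The charges are IAO charges. The labelled atoms are C1 and C7 of the alkyne and C2, S8 and O6 of the other partner, and at them C2-C7 and O6-C1 form, C2-S8 drops to a single bond, and C1-C7 is triple in the alkyne and double in the product, with O6-S8 drawn single on both sides. The labelled atoms bear 0.38 e less charge, whatever its sign, at the transition state than at the reactant end of the path. Of every 100 steps computed alike whose labelled atoms bear over 0.10 e less charge, signs aside, at the transition state, acetonitrile in the conductor-like model lowers the barrier in 31, leaves it about the same in 35 and raises it in 34: this step is one of the 34 with the higher barrier; in SMD acetonitrile raises this step's barrier. A basis as small as def2-SVP describes oxidised sulfur poorly. This step's gas-phase barrier is better taken from ωB97M-V/def2-TZVP, which on the same geometries gives 24.4 kcal/mol.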